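The forecaster's first thought on seeing `C=C[CH:3](N)[OH:5]` was that the two hydrogens would have to meet over a cramped arrangement of atoms. The forecaster reasoned that orbital overlap would be poor there and that the barrier should therefore sit very high for a plain alcohol of this kind.

What the drawn structures say, for my own reference: `C=C[CH:3](N)[OH:5]>>C=C[C:3](N)=[O:5].[H][H]`. H3 sits on C3, H5 sits on O5, and C3 also carries the amino group and the vinyl group. C3-H3 breaks, O5-H5 breaks, and H5-H3 forms. C3-O5 rises to a double bond. The products are `C=C[C:3](N)=[O:5]` and `[H][H]`. The reacting atoms C3, O5, H5 and H3 make a ring of four atoms at the saddle point.

Back to the forecast. The forecaster pictured H3 leaving with hydride character toward a protic H5, and it reasoned that C3 would be left short of electrons. The amino group was expected to feed its lone pair into that centre, and the vinyl group was expected to add some conjugative help. The forecaster thought these effects should pull the barrier down from the plain-alcohol figure.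

On geometry, the forecaster argued that the hydride-like departure would leave C3-H3 clearly stretched beyond its normal value. The new contact between H5 and H3 was expected to be longer than in dihydrogen but already strongly bonded.

On the look of the transition state, the forecaster reasoned that stretched breaking bonds and a close contact between the two hydrogens would rule out a reactant-like structure. It reasoned that the carbon-oxygen bond would be only partly shortened. The forecaster concluded that the transition state should be central.

The RGD1 data set gives the saddle point and the energies: electronic energies at B3LYP-D3/TZVP in the gas phase, each side as the set optimised it, each molecule on its own. Ours, on the set's geometries, are the bond orders (Wiberg, IAO basis) and the IAO charges, at B3LYP-D3(BJ)/def2-SVP. The set assigned the saddle point to this reaction with a trained classifier, and it reports no path followed from it at a DFT level.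

Geometry comes before energies in these notes. For the breaking bond at carbon, the optimised saddle point has C3-H3 at 1.95 Å at the transition state. The forecast of 1.50 Å for C3-H3 is 0.45 Å shorter than the calculated value. For the two hydrogens that join, the same structure has H5-H3 at 1.22 Å. On that distance: the forecast of 1.00 Å for H5-H3 is 0.22 Å shorter than the calculated value. The third changing bond to hydrogen appears as O5-H5 at 1.13 Å.

Now the bond orders, which say how much bonding goes with those distances. The analysis finds C3-H3 with a bond order of 0.19, O5-H5 with a bond order of 0.47 and H5-H3 with a bond order of 0.30. The carbon-oxygen bond shows up as C3-O5 with a bond order of 1.15.

As shares of each bond's own change: C3-H3 has made 79% of its change in bond order, and O5-H5 has made 45% of its change in bond order. H5-H3 has made 29% of its change in bond order. Comparing the carbon side with the new bond, C3-H3 is further along than H5-H3 at the transition state. Comparing the two breaking bonds, C3-H3 is further along than O5-H5 at the transition state. How evenly the changes are spread is expressed by a synchronicity of 0.73 at the transition state. On average the three forming and breaking bonds stand at 51% of their change in bond order at the transition state. As for where the saddle point sits between the two sides, the blind forecast that the transition state would be central holds: the transition state is central.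

Energies to finish. Between the two sides the calculation gives a reaction energy that comes to 1.6 kcal/mol. For the back reaction there is a reverse barrier of 68.4 kcal/mol above the separate products. In the forward direction the saddle point stands as a 70.0 kcal/mol barrier above the reactant. The blind forecast of 71.0 kcal/mol for the barrier lies 1.0 kcal/mol over the calculated value and counts as a hit.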